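The drawn structures come before everything else, and a sceptic asks of them only what they can answer: `[CH2:5]=[CH:1][C@@]1(C[C@H]([C@]2([C@@H]3C(=O)/C(C[C@]3([C@H]([C@@H]1O)C)CC[C@H]2C)=C/c1ccc(SC)cc1)C)O)C.c1(F)ccc(cc1)[C:2]#[N+:4][O-:8]>>[N:4]1=[C:2]([CH2:5][C@H:1]([C@@]2(C[C@@H](O)[C@@]3([C@H](C)CC[C@@]4([C@@H](C)[C@@H]2O)C/C(C(=O)[C@H]43)=C\c2ccc(cc2)SC)C)C)[O:8]1)c1ccc(F)cc1`. Which atoms take part? On the left, the substrate carries a vinyl group, C1 and C5, with C5 as the terminal methylene. C1 is joined to a quaternary carbon that also bears a methyl group. The fluorophenyl nitrile oxide has the chain C2, N4 and O8, with the aryl ring on C2, a formal positive charge on N4 and a formal negative charge on O8. On the right, C5-C2 and C1-O8 are new bonds, C5-C1 falls to a single bond, and C2-N4 is drawn double. A ring of C1, C5, C2, N4 and O8 closes. The reaction is a cycloaddition of a nitrile oxide to a terminal alkene.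

What could be argued from this alone? The forecaster had the structures, the bonds that change, the method and the questions, but no number. The forecaster expected the exposed methylene C5 to bond to C2 ahead of the closure at C1. The quaternary neighbour of C1 was thought to delay the approach of O8. The forecaster reasoned that O8 would sit farther out because the dipole would be bending from linearity. The forecaster guessed a distance for each of these bonds at the transition state, with C1-O8 the longer.

The barrier needed an argument of its own. The forecaster thought the vinyl group should get no electronic push from conjugation. The forecaster argued that contact between the aryl dipole and the polycyclic framework should stabilise the partners. The nearby hydroxyl groups might also bind the dipole oxygen. The forecaster expected part of this stabilisation to be lost at the vinyl group. The quaternary neighbour should add a little to the cost. The forecaster concluded that these effects should raise the barrier.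

Any energy needs its terms stated. Energies are gas-phase electronic energy, measured from the two partners' complex. The origin of structures and energies is OrbMol v2, which is a neural network potential. The potential approximates ωB97M-V/def2-TZVPD. A small network taught on similar steps at the potential's target DFT level corrected geometries and energies alike.

How high is the barrier? The calculation finds a barrier of 19.3 kcal/mol, and the blind guess of 17.0 kcal/mol for the barrier came out 2.3 kcal/mol too low. For the step as a whole, it has an energy change of -44.3 kcal/mol, from one end of the path to the other. The barrier is counted from a single conformer and arrangement of the partners, and a lower one is not ruled out.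

What does the saddle point look like? GFN2-xTB supplied charges and Wiberg bond orders. The structure has a bond order of 0.26 for C5-C2 at the transition state and a bond order of 0.16 for C1-O8. Of the bonds present in the reactants, it has a bond order of 1.70 for C5-C1, a bond order of 2.07 for C2-N4 and a bond order of 1.36 for N4-O8.

Distances need a yardstick. The product shows C5-C2 at 1.50 Å at the path's product end and C1-O8 at 1.45 Å in the path's last minimum. At the saddle point the calculation shows a C5-C2 distance of 2.17 Å in the transition state, and the forecast of 2.21 Å for C5-C2 was 0.04 Å too long. That leaves the carbon-oxygen bond. The computed structure shows a C1-O8 separation of 2.35 Å at the saddle point, and the forecast of 2.42 Å for C1-O8 lay 0.07 Å too long. The drawing leaves out a hydrogen bond from a hydroxyl hydrogen of the substrate to O8, present at the start and at the transition state.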